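Bonds to make or rework, by label, in `C[C:4](/[N:3]=[CH:2]\N)=[C:8](/C)O>>C[C:4]1=[N:3][CH:2](N)[C:8]1(C)O`: C8-C2, C8-C4, C4-N3 and C2-N3. The bonds that change in this step: a carbon-carbon bond forms, a carbon-nitrogen single bond becomes a double bond, a carbon-carbon double bond becomes a single bond and a carbon-nitrogen double bond becomes a single bond; the members of its class, steps that start from one molecule, drawn from a public data set and recomputed here, share this pattern. Of a structure only the changing bonds, and which of them have an atom in common, decide on membership; 10 non-hydrogen atoms is the largest member's size.

The reactant is one open-chain molecule, and the four reacting atoms lie in a row: C8, C4, N3, C2. C8 and C4 share a carbon-carbon double bond, N3 and C2 share a carbon-nitrogen double bond, and the single bond C4-N3 links the two. C8 carries a methyl group and a hydroxyl group, which makes this an enol carbon. C4 carries a methyl group besides N3. C2 carries an amino group and one hydrogen. C8 and C2 are the two ends of the row, and these are the atoms that meet. C8-C2 forms. C4-N3 rises to a double bond. C8-C4 drops to a single bond, and C2-N3 drops to a single bond. At the saddle point the reacting atoms form a ring of four atoms. What is new in the product is a four-membered ring of C8, C2, N3 and C4: C8 now bears a methyl group, a hydroxyl group and two ring carbons, C2 an amino group, a hydrogen, N3 and C8, and C4 a methyl group and a double bond to N3.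

On geometries from B3LYP-D3(BJ)/def2-SVP throughout: electronic energies in the gas phase, with barriers from the minimum at the reactant end of the path. Between B3LYP-D3(BJ)/def2-SVP and ωB97M-V/def2-TZVP this step's barrier moves by +0.1 kcal/mol: from 48.6 kcal/mol to 48.7 kcal/mol. The class's own record, 289 steps computed alike: a median move of -0.8 kcal/mol, eight of ten from -3.4 kcal/mol to +0.7 kcal/mol: this step lies inside that span. A median move of -0.8 kcal/mol is less than the scatter around it: the allowance counts for more than the median; the barrier at ωB97M-V/def2-TZVP of a next step computed alike is estimated by its barrier at B3LYP-D3(BJ)/def2-SVP with the class's median added, give or take 2.6 kcal/mol: it held in eight of ten or more of these steps. This step's own barriers, 48.6 kcal/mol at B3LYP-D3(BJ)/def2-SVP and 48.7 kcal/mol at ωB97M-V/def2-TZVP, differ by 0.1 kcal/mol; the sum with the median, 47.8 kcal/mol, is 0.9 kcal/mol off, within the allowance; on this step the median added makes the miss larger, not smaller. The 289 steps counted include this step.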